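`c1cncc(-[n:3]2[n:5][cH:1][n:7][n:9]2)c1>>c1cncc([N-:3][N+:5]#[CH:1])c1.[N:7]#[N:9]`

`c1ccc(-[n:3]2[n:5][cH:1][n:7][n:9]2)cc1>>c1ccc([N-:3][N+:5]#[CH:1])cc1.[N:7]#[N:9]`

The two reactions drawn here belong to one class: read from left to right, each is a loss of dinitrogen from a 2-substituted tetrazole to a nitrile imine.

In the 3-pyridyl member and the phenyl member alike, the reactant contains a tetrazole, a five-membered ring of one carbon and four nitrogen atoms. Around this ring, N3 is bonded to N5 and N9, N5 to C1, C1 to N7, and N7 to N9; C1 carries the only hydrogen of the ring. The same two bonds break in both reactions: C1-N7 and N3-N9. The ring thereby opens at two places, and N7 and N9 leave as dinitrogen, drawn with a triple bond between them. The other product is a nitrile imine, an open chain of C1, N5 and N3. C1 keeps its hydrogen and is drawn with a triple bond to N5, which bears a formal positive charge, while N3 bears a formal negative charge. The one group that is changed is the ring on N3, an atom at one end of the breaking N3-N9 bond, and it remains on N3 in the product. The 3-pyridyl member carries a pyridine ring there, whose nitrogen stands three bonds from N3. The phenyl member carries a benzene ring, with a carbon and its hydrogen at that position.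

At 1.0 kcal/mol or less a gap counts as too close to call; a barrier means, for both members, the height above the reactant at its lowest located minimum; all barriers here come from one level, B3LYP-D3(BJ)/def2-SVP, in the gas phase; the geometries come from B3LYP-D3(BJ)/def2-SVP for both kinds of energy, the harmonic frequencies from the same level; 298.15 K and 1 atm, ideal gas, are the conditions of the free energies.

In electronic energy the calculation gives 39.2 kcal/mol for the 3-pyridyl member and 40.6 kcal/mol for the phenyl member, a gap of 1.4 kcal/mol with the 3-pyridyl member as the lower.

The barriers in free energy are 34.2 kcal/mol for the 3-pyridyl member and 35.5 kcal/mol for the phenyl member: the two lie 1.3 kcal/mol apart, and the 3-pyridyl member has the lower barrier.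

Going from electronic energy to free energy, the barrier of the 3-pyridyl member moves by -5.0 kcal/mol, that of the phenyl member by -5.1 kcal/mol; with its sign, as the phenyl member's barrier less the 3-pyridyl member's, the gap reads +1.4 kcal/mol and then +1.3 kcal/mol: a move of 0.1 kcal/mol.

Across 46 counted pairs of 46 reactions in this class, a gap moves by 0.2 kcal/mol in the median where a barrier moves by 4.7 kcal/mol (sizes alone), and by 0.6 kcal/mol or less in eight pairs of ten; of the 30 pairs whose gap is called in electronic energy, the order is kept in free energy by 25, turned round by none and too close to call for 5; this pair is among those counted.

If a further pair of this class is in question, the estimate of the gap in free energy is the gap in electronic energy, to within 0.6 kcal/mol in eight cases of ten; a single barrier is another matter: its median move, 4.7 kcal/mol, is at least twice the gap's, 0.2 kcal/mol; these numbers are on the change of the kind of energy alone, not on how true the harmonic treatment is.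

This pair's own move of the gap, 0.1 kcal/mol, lies within the 0.6 kcal/mol of eight in ten; the 3-pyridyl member has the lower barrier in electronic energy and in free energy alike: the order holds.

How often such an estimate holds was counted on some computed cases of the class; for further cases it may hold less often.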